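What happens along the path of `[CH3:9][OH:8].C[C:3](CC(F)(F)F)=[O:6]>>[CH2:9]=[O:8].C[C@@H:3](CC(F)(F)F)[OH:6]`, and how high is its barrier? The ketone carbon C3 is double-bonded to O6 and carries a methyl group and a methylene group, and that methylene bears the trifluoromethyl group. In methanol, C9 carries H9 and is single-bonded to O8, and O8 carries H8. Two bonds form, H9-C3 and H8-O6, and two break, H9-C9 and O8-H8. In the drawn products C9-O8 rises to a double bond and C3-O6 drops to a single bond. The step drawn here, read from left to right, is an uncatalysed transfer of two hydrogens from an alcohol to a carbonyl group.

The forecaster reasoned that weak contacts alone would have to organise the ring, with no metal or acid to polarise the carbonyl. It reasoned that H9 would have to leave a carbon that was poorly activated. The forecaster judged methanol a poor hydride donor. The trifluoromethyl group should lower the barrier moderately, since its pull on C3 would have to cross one saturated carbon. From these points the forecaster inferred a figure for the barrier. The forecaster thought the transfer of H8 to O6 the easier and more polar event. The forecaster expected H8 to arrive at O6 ahead of H9. The forecaster concluded that the transition state would be central overall, and that the path would run in one stage because no intermediate would intervene.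

The energies come next. Barriers are counted from the complex of the two partners; unless something else is named they are given in electronic energy, in the gas phase, at B3LYP-D3(BJ)/def2-SVP. By bond order is meant the Wiberg bond order in the IAO basis, by charge the IAO charge. With the eye on H9 and H8, at 26% of the stretch of the path in which the bonds change the electronic energy at B3LYP-D3(BJ)/def2-SVP in the gas phase is 23.7 kcal/mol above the complex of the two partners, with H9-C3 at 1.66 Å (bond order 0.13), H8-O6 at 1.45 Å (0.18), H9-C9 at 1.13 Å (0.81), O8-H8 at 0.99 Å (0.69).

Where does the transition state lie? The transition state comes at 44% of the stretch of the path in which the bonds change. The blind forecast that the transition state would be central holds: the four forming and breaking bonds have made 51% of their change in bond order at the transition state, on average: by that measure (under 40% early, over 60% late) it is central; where it lies on the way, in per cent of the stretch, is another measure.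

How high is the barrier? The climb comes out as a barrier of 39.5 kcal/mol in electronic energy above the complex of the two partners at ωB97M-V/def2-TZVP//B3LYP-D3(BJ)/def2-SVP in the gas phase and as a barrier of 35.2 kcal/mol in electronic energy above the complex of the two partners at B3LYP-D3(BJ)/def2-SVP in the gas phase. On the height itself, the blind forecast of 45.0 kcal/mol for the barrier in electronic energy above the complex of the two partners at B3LYP-D3(BJ)/def2-SVP in the gas phase was 9.8 kcal/mol too high.

Do the bonds change together or one after the other? The blind forecast that H8-O6 would change before H9-C3 along the path does not hold: along the path H8-O6 and H9-C3 change together. H9-C3, H8-O6, H9-C9 and O8-H8 are about equally far along at the transition state. The blind forecast that the path would run in one stage holds: along the path the bonds change in one stage.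

Now for H9-C9 and O8-H8: at 76% of the stretch of the path in which the bonds change the electronic energy at B3LYP-D3(BJ)/def2-SVP in the gas phase is 22.8 kcal/mol above the complex of the two partners, with H9-C3 at 1.11 Å (bond order 0.82), H8-O6 at 0.98 Å (0.75), H9-C9 at 1.70 Å (0.11), O8-H8 at 1.61 Å (0.12). The point at 76% of that stretch is not the path's end: its energy stands 13.2 kcal/mol above the minimum at the product end of the path. The calculation gives a reaction energy in electronic energy between the minima at the two ends of the path at B3LYP-D3(BJ)/def2-SVP in the gas phase that comes to 9.6 kcal/mol.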